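`C[Si](C)(C)[C:8]1=[C:2](Cl)[CH2:3][O:4][C:9](=O)[CH2:6]1>>C[Si](C)(C)[C:8]([C:2](Cl)=[CH2:3])=[CH2:6].O=[C:9]=[O:4]`

`O=[C:9]1[CH2:6][C:8](c2cccc(Cl)c2)=[C:2](Cl)[CH2:3][O:4]1>>O=[C:9]=[O:4].Clc1cccc([C:8](=[CH2:6])[C:2](Cl)=[CH2:3])c1`

Each of the two reactions drawn here, read from left to right, is a retro-hetero-Diels-Alder loss of carbon dioxide from a 3,6-dihydro-2-pyranone to a diene.

The trimethylsilyl member and the 3-chlorophenyl member share one ring and one set of bond changes. Each starting material is a cyclic ester whose ring holds six atoms: five carbons and one oxygen. Going round the ring, C8 is double-bonded to C2, and C2 carries a chlorine and is joined to the methylene carbon C3. C3 is joined to the ring oxygen O4, O4 to the carbonyl carbon C9, C9 to the second methylene carbon C6, and C6 back to C8.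

Two bonds break: C6-C9 and C3-O4. The drawing shows no new bond between atoms that were apart. C6-C8 rises to a double bond, and so does C2-C3, while C8-C2 drops to a single bond. O4-C9 rises to a double bond as well. The products are carbon dioxide, made up of C9, O4 and the carbonyl oxygen, and a diene built on the chain C6, C8, C2, C3, with methylene ends at C6 and C3 and the chlorine still on C2.

The one group that is changed sits on C8. In the trimethylsilyl member, C8 carries a silicon atom bearing three methyl groups. In the 3-chlorophenyl member, C8 carries a benzene ring with a chlorine in the meta position. C8 is an end of neither breaking bond, but it is bonded directly to C6, an end of C6-C9.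

Each structure is the one optimised at B3LYP-D3(BJ)/def2-SVP, whatever the level of its energy; the barriers are told in electronic energy, in the gas phase; no lower barrier is named where the two lie within 1.0 kcal/mol; either member's barrier starts from the reactant at its lowest located minimum.

At B3LYP-D3(BJ)/def2-SVP, the trimethylsilyl member has a barrier of 41.3 kcal/mol and the 3-chlorophenyl member one of 39.4 kcal/mol; the gap is 1.9 kcal/mol, and the lower barrier is the 3-chlorophenyl member's.

The barriers at ωB97M-V/def2-TZVP are 47.1 kcal/mol for the trimethylsilyl member and 45.5 kcal/mol for the 3-chlorophenyl member; the gap is 1.6 kcal/mol, and the lower barrier is the 3-chlorophenyl member's.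

Between B3LYP-D3(BJ)/def2-SVP and ωB97M-V/def2-TZVP the two barriers move by +5.8 kcal/mol (the trimethylsilyl member) and +6.1 kcal/mol (the 3-chlorophenyl member); the 3-chlorophenyl member's barrier less the trimethylsilyl member's makes a gap of -1.9 kcal/mol before the change and of -1.6 kcal/mol after, a move of 0.3 kcal/mol.

Across 387 counted pairs of 306 reactions in this class, the sizes of the moves have these medians: 5.7 kcal/mol for a barrier, 0.6 kcal/mol for a gap; for eight of ten gaps the move is 1.3 kcal/mol or less; of the 267 pairs whose gap is called at B3LYP-D3(BJ)/def2-SVP, the order is kept at ωB97M-V/def2-TZVP by 226, turned round by none and too close to call for 41; this pair is one of those counted.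

When a further pair of the class is taken up, carry the gap over from B3LYP-D3(BJ)/def2-SVP to ωB97M-V/def2-TZVP unchanged and allow 1.3 kcal/mol, which covers eight cases of ten; against a gap's 0.6 kcal/mol, a barrier's own median move is 5.7 kcal/mol: twice as much or more; these numbers leave aside how near either level comes to the truth.

For this pair the gap's move is 0.3 kcal/mol: within the 1.3 kcal/mol of eight in ten; the pair's order holds: the 3-chlorophenyl member has the lower barrier at B3LYP-D3(BJ)/def2-SVP and at ωB97M-V/def2-TZVP.

How often such an estimate holds was counted on some computed cases of the class; for further cases it may hold less often.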